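Notes on a pair: `[CH:8]#[N+:1][S-:5].C[C:3](C)=[CH:2]c1c(F)c(F)c(F)c(F)c1F>>C[C:3]1(C)[CH:8]=[N:1][S:5][C@@H:2]1c1c(F)c(F)c(F)c(F)c1F` and `[CH:8]#[N+:1][S-:5].CN(C)C(=O)[CH:2]=[C:3](C)C>>CN(C)C(=O)[C@@H:2]1[S:5][N:1]=[CH:8][C:3]1(C)C`.

The pair shown is made of two reactions of a single class: each time, from left to right as drawn, a 1,3-dipolar cycloaddition of a nitrile sulfide to an alkene.

The single change between the two structures is the group on C2: the pentafluorophenyl member has a pentafluorophenyl ring there, bonded through a ring carbon, and the dimethylcarbamoyl member has a dimethylcarbamoyl group, bonded through its carbonyl carbon. In both members the left-hand side is two separate molecules. One is the nitrile sulfide, a chain C8-N1-S5 with a formal positive charge on N1 and a formal negative charge on S5. The other is the alkene, with two methyl groups on C3, and with a hydrogen and the varied group on C2. In both members the right-hand side is one uncharged molecule with a five-membered ring. Reading round that ring gives C3, C8, N1, S5, C2. Two bonds form, C8-C3 and S5-C2, and none breaks. C3-C2 drops to a single bond. C8-N1 is triple on the left-hand side and double on the right-hand side. On the left-hand side the varied group stands on the alkene carbon C2; on the right-hand side it stands on the ring carbon C2, which is bonded to S5 and C3. On both sides, then, the group is directly on an atom whose bonds change.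

Which member has the lower, that is the more negative, reaction energy is said only for differences above 1.0 kcal/mol; structures are not part of the comparison: reactants and products are the gas-phase ones in both media; for both members the reaction energy is taken between the separate, relaxed molecules of the two sides, right-hand side less left-hand side; neither the kind of energy nor the level changes: each number is an electronic reaction energy at B3LYP-D3(BJ)/def2-SVP.

The pentafluorophenyl member's reaction energy in the gas phase amounts to -42.0 kcal/mol, the dimethylcarbamoyl member's to -41.4 kcal/mol; neither is named as the lower, since 0.6 kcal/mol is too close to call.

In a conductor-like polarizable continuum model of acetonitrile the pentafluorophenyl member shows a reaction energy of -40.1 kcal/mol, the dimethylcarbamoyl member one of -38.4 kcal/mol, so that the pentafluorophenyl member lies 1.7 kcal/mol lower.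

The dimethylcarbamoyl member's reaction energy less the pentafluorophenyl member's equals the energy of an exchange on paper, in which the dimethylcarbamoyl member's reaction runs forwards and the pentafluorophenyl member's backwards.

The shifts from the gas phase to the conductor-like model of acetonitrile are +1.9 kcal/mol (the pentafluorophenyl member) and +3.0 kcal/mol (the dimethylcarbamoyl member); the difference was +0.6 kcal/mol and becomes +1.7 kcal/mol: a change of 1.1 kcal/mol.

In this class, where 1,131 pairs of 621 reactions are counted, this change of medium shifts a reaction energy by 2.7 kcal/mol and the difference within a pair by 0.8 kcal/mol, median sizes; in eight pairs out of ten the difference changes by at most 1.6 kcal/mol; a lower member can be named in the gas phase in 879 pairs: in the conductor-like model of acetonitrile the same member is lower in 811, the other in 2, and the call is too close in 66; this pair is one of the pairs counted for the class.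

On a further pair from this class, take the difference in the conductor-like model of acetonitrile to be its value in the gas phase: within 1.6 kcal/mol of that value eight times out of ten; in 811 of the 879 ranked pairs the lower member stays the same; one reaction energy alone shifts by 2.7 kcal/mol in the median, at least double the 0.8 kcal/mol of a difference; agreement between the two settings is counted; the accuracy of the continuum model is a separate matter.

The rule, applied to this pair, misses by 1.1 kcal/mol, within the 1.6 kcal/mol allowed; no ranking can be given in the gas phase; in the conductor-like model of acetonitrile the pentafluorophenyl member is the lower.

How often such an estimate holds was counted on some computed cases of the class; for further cases it may hold less often.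

With the geometries unchanged, a better level, ωB97M-V/def2-TZVP, gives gas-phase reaction energies of -49.0 kcal/mol for the pentafluorophenyl member and -49.3 kcal/mol for the dimethylcarbamoyl member.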